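`C/[N:4]=[N+:7](\C)[N-:5]C(=O)C(F)(F)F.CO/[CH:6]=[CH:9]/C>>CO[C@H:6]1[N:5](C(=O)C(F)(F)F)[N:7](C)[N:4](C)[C@@H:9]1C`

`C/[N:4]=[N+:7](\C)[N-:5]C(=O)C(F)(F)F.C/[CH:9]=[CH:6]/CC#N>>C[N:4]1[N:7](C)[N:5](C(=O)C(F)(F)F)[C@H:6](CC#N)[C@H:9]1C`

One class holds both reactions shown: taken from left to right as drawn, either one is a 1,3-dipolar cycloaddition of an azimine to an alkene.

Both the methoxy member and the cyanomethyl member have the same azimine on the left-hand side: a chain of three nitrogens, N4, N7 and N5, with a methyl group on N4, a methyl group on N7 and a trifluoroacetyl group on N5. N4-N7 is drawn as a double bond, N7 bears a formal positive charge and N5 a formal negative charge. The other molecule on the left-hand side of each member is an open-chain alkene with the double bond C9-C6, and C9 bears a methyl group. The right-hand side of each member holds one molecule, a saturated ring of five atoms: N4, N7, N5, C6 and C9. N4-C9 and N5-C6 are the two new bonds of this ring. N4-N7 drops to a single bond, C9-C6 drops to a single bond, and the formal charges on N7 and N5 are gone. The one group that is changed is the substituent on C6. In the methoxy member it is a methoxy group, joined to C6 through its oxygen. In the cyanomethyl member it is a cyanomethyl group, joined to C6 through its methylene carbon, which carries the cyano group. On the left-hand side this group sits directly on an alkene carbon whose bonds change. On the right-hand side it sits directly on that same atom, now a ring carbon bonded to N5 and C9.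

A reaction energy is, for both members, the difference between the separate, relaxed molecules of the two sides, left-hand side subtracted from right-hand side; the four reaction energies are computed at B3LYP-D3(BJ)/def2-SVP for the gas phase; neither kind of energy has structures of its own: structures and harmonic frequencies are those of B3LYP-D3(BJ)/def2-SVP; two reaction energies within 1.0 kcal/mol of each other are too close to call; otherwise the more negative one is named as the lower; free energy is meant at 298.15 K, with each molecule as an ideal gas at 1 atm; where two molecules become one, the free motion of two is traded for vibration in one, and the entropy so lost puts the reaction energy in free energy above the electronic one. The reaction energies in electronic energy are -45.0 kcal/mol (the methoxy member) and -49.3 kcal/mol (the cyanomethyl member); the two differ by 4.3 kcal/mol, with the cyanomethyl member the lower. In free energy the methoxy member shows a reaction energy of -26.2 kcal/mol, the cyanomethyl member one of -28.8 kcal/mol: a difference of 2.6 kcal/mol, and the cyanomethyl member lies lower. Subtracting the methoxy member's reaction energy from the cyanomethyl member's gives the energy of a formal exchange: the cyanomethyl member's reaction forwards, the methoxy member's backwards. From electronic energy to free energy, +18.8 kcal/mol is the shift of the methoxy member's reaction energy and +20.5 kcal/mol that of the cyanomethyl member's: the difference goes from -4.3 kcal/mol to -2.6 kcal/mol, a change of 1.7 kcal/mol. From 222 reactions of this class 300 pairs were formed and counted: the median shift of a reaction energy is 19.1 kcal/mol in size, the median change of a difference 0.6 kcal/mol; eight in ten differences change by 1.0 kcal/mol or less; 235 pairs can be ranked in electronic energy, and in free energy the ranking is unchanged in 219, reversed in none and lost, as too close, in 16; this pair was itself counted for the class. For one more pair from the class, carry the difference in electronic energy over unchanged; eight times out of ten the difference in free energy lies within 1.0 kcal/mol of that; of the 235 ranked pairs the ranking survives in 219; a difference changes by 0.6 kcal/mol in the median, a reaction energy on its own shifts by 19.1 kcal/mol: at least twice as much; the 1.0 kcal/mol reflects how the differences scatter, not how accurate the harmonic treatment is. In this pair the difference changes by 1.7 kcal/mol, outside the rule's 1.0 kcal/mol; the ranking is the same both times: the cyanomethyl member lies lower in electronic energy and in free energy.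

How often such an estimate holds was counted on some computed cases of the class; for further cases it may hold less often.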